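Looking at `c1coc(C/[C:7](=[O+:3]/[O-:2])[CH2:1]c2ncco2)n1>>c1coc(C/[C:7]([O:3][OH:2])=[CH:1]/c2ncco2)n1`, I start with what hangs on the reacting atoms. The central carbon C7 carries two arms of the same kind, each a methylene group joined to an oxazole ring. One arm is C1 with its two hydrogens, H1 among them, and C1 bears its oxazole directly. The other arm is an unlabelled methylene with an oxazole of its own, and it is drawn the same way on both sides of the arrow. Each oxazole is a five-membered ring with one oxygen and one nitrogen, and the arm is attached at the ring carbon between those two heteroatoms. C7 also has a double bond to O3, and O3 is bonded to O2. As drawn, O3 bears a formal positive charge and O2 a formal negative charge. The starting molecule is a carbonyl oxide, and the product is a vinyl hydroperoxide with no formal charges. As drawn, from left to right, this step is a 1,4-shift of a hydrogen from the syn alkyl group of a carbonyl oxide to its end oxygen.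

Now the bookkeeping, as I would do it for any rearrangement on a page of structures. The two sides are isomers: every atom on the left is still there on the right. C1 has two hydrogens on the left and one on the right, while O2 has none on the left and one on the right. The H1-C1 bond breaks and the H1-O2 bond forms. The atoms lying between C1 and O2 in the chain are C7 and O3: C1 is bonded to C7, C7 to O3, and O3 to O2. Along that chain, C1-C7 rises to a double bond and C7-O3 drops to a single bond. The oxygen-oxygen bond is drawn single on both sides. In the product, O3 is a neutral oxygen between C7 and O2, and O2 with H1 is the end of the hydroperoxide group. C1 is now an alkene carbon bearing one hydrogen and its oxazole, which is attached directly to the new double bond. C7 is the other alkene carbon, bearing O3 and the unchanged methylene arm. Neither oxazole ring changes any bond as drawn.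

How far a bond has come means the share that it has made of its change in Wiberg bond order between the path's two ends; energies are electronic, at B3LYP-D3(BJ)/def2-SVP, in the gas phase, counted from the minimum at the reactant end of the path. 17.3 kcal/mol is the barrier, -16.1 kcal/mol the reaction energy. At the saddle point H1-O2 measures 1.35 Å (bond order 0.38) and H1-C1 measures 1.35 Å (bond order 0.48). On the mean the two forming and breaking bonds have come 45% of their way at the saddle point; the 54 steps of its class computed alike show a median of 44%, eight of ten between 42% and 48%: this step lies inside that span. These steps split at their median reaction energy, -17.3 kcal/mol: the more downhill half has its saddle points at a median of 43%, the other half at 46%: 3 points apart, the more downhill half the less far along, but step by step the tie is weak (a correlation of +0.27 between reaction energy and progress; under +0.50): in this class the two halves do not part clearly; this step is of the less downhill half. Its class beside two others computed alike, in the order of their median reaction energies; each gives that median and the median of how far the bonds have come at the saddle points: 3,936 steps of the kind a Diels-Alder reaction: -35.1 kcal/mol, 35%; this step's own class, 54 steps: -17.3 kcal/mol, 44%; 98 steps of the kind a loss of carbon dioxide from a 1,3,4-oxadiazol-2(3H)-one to a nitrile imine: +38.4 kcal/mol, 69%. A next step of this step's class has 4 points to allow for around the class's median: eight of ten or more of its steps keep within that.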